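What sits on the reacting atoms? In the ring of `C[C:9]1=[C:7](c2cccc(C(F)(F)F)c2)[CH2:6][C:1](=O)[O:5][CH2:8]1`, C9 carries a methyl group and C7 carries an aryl ring bearing a trifluoromethyl group, and a double bond joins these two carbons. C6 is a methylene carbon beside the carbonyl carbon C1, and C8 is a methylene carbon beside the ring oxygen O5. The whole change is drawn as `C[C:9]1=[C:7](c2cccc(C(F)(F)F)c2)[CH2:6][C:1](=O)[O:5][CH2:8]1>>C[C:9]([C:7](c1cccc(C(F)(F)F)c1)=[CH2:6])=[CH2:8].O=[C:1]=[O:5]`. What must happen at those atoms? C6-C1 breaks and C8-O5 breaks. C6-C7 rises to a double bond, C9-C8 rises to a double bond, O5-C1 rises to a double bond, and C7-C9 drops to a single bond. As drawn, from left to right, this step is a retro-hetero-Diels-Alder loss of carbon dioxide from a 3,6-dihydro-2-pyranone to a diene.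

What can be said from the drawing alone? One would expect the two breaking sigma bonds to stretch before the new pi bonds and the pi system of carbon dioxide are gained. The forecaster reasoned that this stretching of two strong bonds would fix the barrier. The forecaster judged that the substituents would change it only mildly. The forecaster argued that the second carbonyl bond of carbon dioxide and the two new alkene pi bonds would roughly compensate for the two lost sigma bonds and the lost stabilisation of the ester group. It expected the products to end slightly uphill of the reactant.

An argument of that sort needs a number, and a number needs a convention. Before the first figure, note that energies are given in electronic energy at ωB97M-V/def2-TZVP//B3LYP-D3(BJ)/def2-SVP in the gas phase, unless something else is named, and a barrier is counted from the reactant at its lowest located minimum. The calculation finds a barrier of 44.4 kcal/mol in electronic energy above the reactant at its lowest located minimum at ωB97M-V/def2-TZVP//B3LYP-D3(BJ)/def2-SVP in the gas phase. The blind forecast of 36.0 kcal/mol for the barrier in electronic energy above the reactant at its lowest located minimum at ωB97M-V/def2-TZVP//B3LYP-D3(BJ)/def2-SVP in the gas phase was 8.4 kcal/mol too low.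

Which barrier, though? Once zero-point energy enters, the saddle point stands at a barrier of 42.1 kcal/mol in electronic energy with zero-point energy above the reactant at its lowest located minimum at ωB97M-V/def2-TZVP//B3LYP-D3(BJ)/def2-SVP in the gas phase. The enthalpy of activation is the difference in heat content between the saddle point and the reactant, with zero-point and thermal energy counted in. That quantity comes out as a barrier of 42.2 kcal/mol in enthalpy above the reactant at its lowest located minimum at ωB97M-V/def2-TZVP//B3LYP-D3(BJ)/def2-SVP in the gas phase. What does free energy say? The step then shows a barrier of 42.5 kcal/mol in free energy (harmonic, 1 atm) above the reactant at its lowest located minimum at ωB97M-V/def2-TZVP//B3LYP-D3(BJ)/def2-SVP in the gas phase. Treating the low modes differently brings a barrier of 42.3 kcal/mol in free energy (low modes after Grimme, 1 atm) above the reactant at its lowest located minimum at ωB97M-V/def2-TZVP//B3LYP-D3(BJ)/def2-SVP in the gas phase. The other standard state gives a barrier of 42.5 kcal/mol in free energy (harmonic, 1 M) above the reactant at its lowest located minimum at ωB97M-V/def2-TZVP//B3LYP-D3(BJ)/def2-SVP in the gas phase. With the low modes treated the same way, it gives a barrier of 42.3 kcal/mol in free energy (low modes after Grimme, 1 M) above the reactant at its lowest located minimum at ωB97M-V/def2-TZVP//B3LYP-D3(BJ)/def2-SVP in the gas phase.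

How much hangs on the method? With the saddle point and the minima on both sides kept as optimised at B3LYP-D3(BJ)/def2-SVP, the barrier in electronic energy above the reactant at its lowest located minimum in the gas phase comes to 38.4 kcal/mol at B3LYP-D3(BJ)/def2-SVP, 35.6 kcal/mol at B3LYP-D3(BJ)/def2-TZVP, 45.0 kcal/mol at M06-2X/6-311+G(d,p), 42.4 kcal/mol at ωB97X-D/6-311+G(d,p) and 44.4 kcal/mol at ωB97M-V/def2-TZVP. Against the geometry's own level, going from B3LYP-D3(BJ)/def2-SVP to B3LYP-D3(BJ)/def2-TZVP//B3LYP-D3(BJ)/def2-SVP, in electronic energy in the gas phase, lowers the barrier, counted from the reactant at its lowest located minimum, by 2.7 kcal/mol. In the other direction, going from B3LYP-D3(BJ)/def2-SVP to M06-2X/6-311+G(d,p)//B3LYP-D3(BJ)/def2-SVP, in electronic energy in the gas phase, raises the barrier, counted from the reactant at its lowest located minimum, by 6.7 kcal/mol. Likewise, going from B3LYP-D3(BJ)/def2-SVP to ωB97X-D/6-311+G(d,p)//B3LYP-D3(BJ)/def2-SVP, in electronic energy in the gas phase, raises the barrier, counted from the reactant at its lowest located minimum, by 4.0 kcal/mol.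

Where does the step lead? The path ends with a 0.0 kcal/mol reaction energy in electronic energy between the minima at the two ends of the path at ωB97M-V/def2-TZVP//B3LYP-D3(BJ)/def2-SVP in the gas phase. Those same minima show a -0.5 kcal/mol reaction energy in electronic energy between the minima at the two ends of the path at B3LYP-D3(BJ)/def2-SVP in the gas phase. The two sides come to a 2.6 kcal/mol reaction energy in electronic energy between the separate, relaxed molecules of the two sides at ωB97M-V/def2-TZVP//B3LYP-D3(BJ)/def2-SVP in the gas phase. The blind forecast of 3.0 kcal/mol for the reaction energy in electronic energy between the separate, relaxed molecules of the two sides at ωB97M-V/def2-TZVP//B3LYP-D3(BJ)/def2-SVP in the gas phase was 0.4 kcal/mol too high, which counts as a hit.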